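Which hydrogens change places in this step, and how high is its barrier?

Start with what sits at the reacting atoms in the drawing: `[CH3:8][OH:4].COC(=O)CC(C)(C)[CH:5]=[O:6]>>[CH2:8]=[O:4].COC(=O)CC(C)(C)[CH2:5][OH:6]`. As drawn, from left to right, this step is an uncatalysed transfer of two hydrogens from an alcohol to a carbonyl group. On the left stand methanol and an aldehyde. In methanol, C8 carries three hydrogens, among them H8, and O4, bonded to C8, carries H4. In the aldehyde, C5 carries one hydrogen and a double bond to O6. The remaining neighbour of C5 is a carbon with two methyl groups and a methylene group, and that methylene group is bonded to the carbonyl carbon of a methyl ester group. H8 passes from C8 to C5: H8-C8 breaks and H8-C5 forms. H4 passes from O4 to O6: O4-H4 breaks and H4-O6 forms. C8-O4 rises to a double bond, and C5-O6 drops to a single bond. On the right stand formaldehyde and an alcohol in which C5 carries two hydrogens and O6 carries the former H4.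

A solvent model enters by single points alone, on the geometries optimised in the gas phase; barriers are told in electronic energy, at B3LYP-D3(BJ)/def2-SVP; barriers are heights above the separated molecules. For this step a barrier of 18.1 kcal/mol in the gas phase stands beside one of 21.9 kcal/mol in a conductor-like polarizable continuum model of acetonitrile, a shift of +3.8 kcal/mol with the change of medium. With 249 steps of this class counted, the median shift of the barrier is +2.4 kcal/mol; eight of ten lie between +1.7 kcal/mol and +3.0 kcal/mol; this step, itself counted, lies above that span. Where a further step of this class comes in, the barrier in the conductor-like model of acetonitrile is estimated as the one in the gas phase plus 2.4 kcal/mol, in most cases within 0.7 kcal/mol, the farthest that the span runs from its median; the margin is as wide as the shift scatters in the class and says nothing of a model's accuracy. For the step at hand, 18.1 kcal/mol plus 2.4 kcal/mol gives 20.5 kcal/mol, beside 21.9 kcal/mol computed in the conductor-like model of acetonitrile, so that 1.4 kcal/mol lies between the two, outside the margin; had nothing been added, 3.8 kcal/mol would lie between the two.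

How often such an estimate holds was counted on some computed cases of the class; for further cases it may hold less often.

This step's gas-phase barrier is better taken from ωB97M-V/def2-TZVP, which on the same geometries gives 28.4 kcal/mol.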